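What did the forecaster have in front of it, and what was kept from it? It had the two drawn structures, the reactant `C1[N:2]=[CH:7]N[CH:4]=[CH:8]1` and the product `C1[N:2]2[C@@H:7]3N[C@@H:4]3[C@@H:8]12`, the list of bonds that change, the level of theory and the medium. It had no energy, no geometry and no bond order. Whatever it said about the saddle point had to come from the drawing alone.

What does the drawing show? The reactant is a six-membered ring with two double bonds, C7-N2 and C4-C8. They are joined on one side through the ring nitrogen that carries a hydrogen and on the other side through the methylene group. In the product C7-C4 forms and C8-N2 forms. C7-N2 drops to a single bond, and C4-C8 drops to a single bond as well. The four labelled atoms end up as a four-membered ring, and each bridging atom closes a three-membered ring on one of its edges.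

How did the reasoning go from there? The forecaster reasoned that two double bonds joining in this way would lack the favourable orbital phases of easier ring closures. It expected that the ring would have to pucker severely to bring the reacting atoms within reach. It thought that the cage product would lie very high in energy, and it reasoned that the loss of both double bonds and of the conjugation of the nitrogen lone pair would add to this. The barrier should therefore be very high. The forecaster argued that a step costing so much energy should have a late transition state. Both new bonds were expected to be already quite short there. It guessed that the carbon-carbon contact would be the shorter of the two.

Which distance has to be known at the outset? The carbon-carbon contact across the ring. The optimised saddle point has C7-C4 measuring 1.68 Å at the transition state. The forecast of 2.05 Å for C7-C4 was 0.37 Å too long.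

And the contact between carbon and nitrogen? The same geometry shows C8-N2 measuring 2.04 Å. On this distance, the forecast of 2.15 Å for C8-N2 was 0.11 Å too long, which counts as a hit.

Lengths alone do not tell how much bonding has developed, and a convention is needed for that: by bond order is meant the Wiberg bond order in the IAO basis, by charge the IAO charge, at B3LYP-D3(BJ)/def2-SVP. By this count C7-C4 stands at 68% of its change in bond order at the transition state, while C8-N2 stands at 49% of its change in bond order. For the pair, the two forming bonds have made 59% of their change in bond order on average. Where along the path does that put the saddle point? The blind forecast that the transition state would be late does not hold: the saddle point is central.

One question is left, how high the climb is, and it needs an agreed way of counting. Here energies are given in electronic energy at ωB97M-V/def2-TZVP//B3LYP-D3(BJ)/def2-SVP in the gas phase, unless something else is named, and a barrier is counted from the minimum at the reactant end of the path. The calculation gives a barrier of 99.4 kcal/mol in electronic energy above the minimum at the reactant end of the path at ωB97M-V/def2-TZVP//B3LYP-D3(BJ)/def2-SVP in the gas phase. The blind forecast of 85.0 kcal/mol for the barrier in electronic energy above the minimum at the reactant end of the path at ωB97M-V/def2-TZVP//B3LYP-D3(BJ)/def2-SVP in the gas phase was 14.4 kcal/mol too low.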